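What is the barrier of this step, and what number does it take when the level of theory or the medium is varied?

The ring of atoms in which the bonds change lies in this reaction, as drawn: `F[C:7]([CH2:5][C@@H:3](c1ccccc1)[CH:8]=[CH2:1])=[CH2:9]>>F[C:7](=[CH2:5])[CH2:9][CH2:1]/[CH:8]=[CH:3]/c1ccccc1`. Read round, the ring runs C1, C8, C3, C5, C7, C9 and back to C1: six atoms, of which C3 carries the phenyl ring and C7 the fluorine. C1 and C9 are the two methylene ends, unbonded in the reactant. C1-C9 forms and C3-C5 breaks. C8-C3 rises to a double bond, and so does C5-C7; C1-C8 drops to a single bond, and so does C7-C9. The open chain that results is `[CH2:5]=[C:7](F)[CH2:9][CH2:1]/[CH:8]=[CH:3]/c1ccccc1`, with the phenyl ring on C3 and the fluorine on C7. As drawn, from left to right, this step is a Cope rearrangement. At the saddle point the six atoms lie in a chair.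

How high does that saddle point stand, and how does the number vary with the way it is obtained? What follows is electronic energy at ωB97M-V/def2-TZVP on geometries from B3LYP-D3(BJ)/def2-SVP in the gas phase, with each barrier counted from the reactant at its lowest located minimum, wherever nothing else is named. For this step the calculation finds a barrier that comes to 36.7 kcal/mol above the reactant at its lowest located minimum, in electronic energy at ωB97M-V/def2-TZVP//B3LYP-D3(BJ)/def2-SVP in the gas phase.

What do other levels of theory make of these structures? One set of structures, the saddle point and the minima on both sides as optimised at B3LYP-D3(BJ)/def2-SVP, gives a barrier in electronic energy above the reactant at its lowest located minimum in the gas phase of 30.1 kcal/mol at B3LYP-D3(BJ)/def2-SVP, 34.5 kcal/mol at M06-2X/6-31G(d), 37.5 kcal/mol at ωB97X-D/def2-SVP, 36.5 kcal/mol at ωB97X-D/def2-TZVP and 36.7 kcal/mol at ωB97M-V/def2-TZVP. Each of these values can be set against the one from the level that optimised the geometries. For the first comparison, set against B3LYP-D3(BJ)/def2-SVP, M06-2X/6-31G(d)//B3LYP-D3(BJ)/def2-SVP raises the barrier, counted from the reactant at its lowest located minimum, by 4.4 kcal/mol; both barriers are in electronic energy in the gas phase. Next in the row, set against B3LYP-D3(BJ)/def2-SVP, ωB97X-D/def2-SVP//B3LYP-D3(BJ)/def2-SVP raises the barrier, counted from the reactant at its lowest located minimum, by 7.4 kcal/mol; both barriers are in electronic energy in the gas phase. The third comparison reads alike in form: set against B3LYP-D3(BJ)/def2-SVP, ωB97X-D/def2-TZVP//B3LYP-D3(BJ)/def2-SVP raises the barrier, counted from the reactant at its lowest located minimum, by 6.4 kcal/mol; both barriers are in electronic energy in the gas phase.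

What does a solvent do to the number? Two solvents enter, each in two models. For the one, the barrier, counted from the reactant at its lowest located minimum, moves by 0.2 kcal/mol on the way from the gas phase into a conductor-like polarizable continuum model of toluene, at B3LYP-D3(BJ)/def2-SVP, in electronic energy: the two values count as about the same. In its second model, the barrier, counted from the reactant at its lowest located minimum, moves by 0.6 kcal/mol on the way from the gas phase into the SMD (solvation model based on density) continuum model of toluene, at B3LYP-D3(BJ)/def2-SVP, in electronic energy: the two values count as about the same. For the other solvent, the barrier, counted from the reactant at its lowest located minimum, moves by 0.3 kcal/mol on the way from the gas phase into a conductor-like polarizable continuum model of acetonitrile, at B3LYP-D3(BJ)/def2-SVP, in electronic energy: the two values count as about the same. In its second model, the barrier, counted from the reactant at its lowest located minimum, moves by 0.8 kcal/mol on the way from the gas phase into the SMD (solvation model based on density) continuum model of acetonitrile, at B3LYP-D3(BJ)/def2-SVP, in electronic energy: the two values count as about the same.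

Where does the step lead? The step has a -6.0 kcal/mol reaction energy between the minima at the two ends of the path, in electronic energy at B3LYP-D3(BJ)/def2-SVP in the gas phase. The path closes with a -3.7 kcal/mol reaction energy between the minima at the two ends of the path, in electronic energy at ωB97M-V/def2-TZVP//B3LYP-D3(BJ)/def2-SVP in the gas phase.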